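`C1CC[CH:7]=[N+:5]([O-:6])C1.C[C:3]#[C:8]CC#N`

Question: how high is the barrier of the step below, and how does that number depend on the kind of energy and the level of theory quoted?

The ring of atoms in which the bonds change has five members, C7, N5, O6, C3 and C8, and the reaction as drawn is `C1CC[CH:7]=[N+:5]([O-:6])C1.C[C:3]#[C:8]CC#N>>C[C:3]1=[C:8](CC#N)[C@H:7]2CCCC[N:5]2[O:6]1`. The step drawn here, read from left to right, is a 1,3-dipolar cycloaddition of a nitrone to an alkyne.

The nitrone `[O-:6][N+:5]1=[CH:7]CCCC1` brings C7, N5 and O6. The alkyne `C[C:3]#[C:8]CC#N` brings C3, with its methyl group, and C8, with its cyanomethyl group. Two bonds form, C7-C8 and O6-C3. C7-N5 drops to a single bond, and C8-C3, a triple bond in the alkyne, stands as a double bond in the product `CC1=C(CC#N)[C@H]2CCCCN2O1`.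

How high does the saddle point on this path stand? Does that number stay put when the kind of energy changes? And what happens when the same geometries are read at other levels?

Throughout this answer, unless the sentence names something else, read every energy as electronic energy at ωB97M-V/def2-TZVP on geometries from B3LYP-D3(BJ)/def2-SVP in the gas phase and every barrier as measured from the separated molecules. The bare electronic energy comes first, and in the calculation the step has a barrier of 11.3 kcal/mol above the separated molecules, in electronic energy at ωB97M-V/def2-TZVP//B3LYP-D3(BJ)/def2-SVP in the gas phase.

Zero-point energy is the vibrational energy that a molecule retains even at absolute zero. With that term included, the step has a barrier of 12.6 kcal/mol above the separated molecules, in electronic energy with zero-point energy at ωB97M-V/def2-TZVP//B3LYP-D3(BJ)/def2-SVP in the gas phase. Going from electronic energy to electronic energy with zero-point energy at B3LYP-D3(BJ)/def2-SVP in the gas phase raises the barrier, counted from the separated molecules, by 1.3 kcal/mol.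

Enthalpy is the next kind, and here the step has a barrier of 12.0 kcal/mol above the separated molecules, in enthalpy at ωB97M-V/def2-TZVP//B3LYP-D3(BJ)/def2-SVP in the gas phase. Going from electronic energy to enthalpy at B3LYP-D3(BJ)/def2-SVP in the gas phase moves the barrier, counted from the separated molecules, by 0.7 kcal/mol: the two values count as about the same.

Free energy follows, and the step now shows a barrier of 26.0 kcal/mol above the separated molecules, in free energy (harmonic, 1 atm) at ωB97M-V/def2-TZVP//B3LYP-D3(BJ)/def2-SVP in the gas phase. Going from electronic energy to free energy (harmonic, 1 atm) at B3LYP-D3(BJ)/def2-SVP in the gas phase raises the barrier, counted from the separated molecules, by 14.7 kcal/mol.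

The treatment of the low modes is the next setting, and with it the step has a barrier of 26.5 kcal/mol above the separated molecules, in free energy (low modes after Grimme, 1 atm) at ωB97M-V/def2-TZVP//B3LYP-D3(BJ)/def2-SVP in the gas phase. Going from electronic energy to free energy (low modes after Grimme, 1 atm) at B3LYP-D3(BJ)/def2-SVP in the gas phase raises the barrier, counted from the separated molecules, by 15.2 kcal/mol.

The standard state is the last setting. Passing to the other standard state, the harmonic treatment leaves the step with a barrier of 24.1 kcal/mol above the separated molecules, in free energy (harmonic, 1 M) at ωB97M-V/def2-TZVP//B3LYP-D3(BJ)/def2-SVP in the gas phase. Going from electronic energy to free energy (harmonic, 1 M) at B3LYP-D3(BJ)/def2-SVP in the gas phase raises the barrier, counted from the separated molecules, by 12.8 kcal/mol. The low-mode treatment, at that same standard state, leaves it with a barrier of 24.6 kcal/mol above the separated molecules, in free energy (low modes after Grimme, 1 M) at ωB97M-V/def2-TZVP//B3LYP-D3(BJ)/def2-SVP in the gas phase. Going from electronic energy to free energy (low modes after Grimme, 1 M) at B3LYP-D3(BJ)/def2-SVP in the gas phase raises the barrier, counted from the separated molecules, by 13.3 kcal/mol.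

Now the energy stays electronic and the geometries stay put, and only the level varies. On the geometries optimised at B3LYP-D3(BJ)/def2-SVP, the saddle point's and those of the minima on both sides, the barrier in electronic energy above the separated molecules in the gas phase comes to 6.4 kcal/mol at B3LYP-D3(BJ)/def2-SVP, 9.7 kcal/mol at PBE0-D3(BJ)/def2-TZVP, 12.3 kcal/mol at ωB97X-D/6-311+G(d,p), 9.0 kcal/mol at ωB97X-D/def2-SVP and 11.3 kcal/mol at ωB97M-V/def2-TZVP.

Three of these levels can then be set against the level of the geometries. In turn, with B3LYP-D3(BJ)/def2-SVP as the reference, PBE0-D3(BJ)/def2-TZVP//B3LYP-D3(BJ)/def2-SVP gives a barrier, counted from the separated molecules, that is 3.3 kcal/mol higher, in electronic energy in the gas phase. Next, with B3LYP-D3(BJ)/def2-SVP as the reference, ωB97X-D/def2-SVP//B3LYP-D3(BJ)/def2-SVP gives a barrier, counted from the separated molecules, that is 2.6 kcal/mol higher, in electronic energy in the gas phase. Last of the three, with B3LYP-D3(BJ)/def2-SVP as the reference, ωB97X-D/6-311+G(d,p)//B3LYP-D3(BJ)/def2-SVP gives a barrier, counted from the separated molecules, that is 5.9 kcal/mol higher, in electronic energy in the gas phase.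

Where does the step lead? The path has a -39.7 kcal/mol reaction energy between the minima at the two ends of the path, in electronic energy at B3LYP-D3(BJ)/def2-SVP in the gas phase. The path also has a -42.7 kcal/mol reaction energy between the minima at the two ends of the path, in electronic energy at ωB97M-V/def2-TZVP//B3LYP-D3(BJ)/def2-SVP in the gas phase.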